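`C[C:4](=[O:1])[C@@H:7](c1ccncc1)[SiH:9](C)C`

A methyl group and a carbonyl oxygen sit on C4, and next to it C7 carries a hydrogen, a pyridine ring and a dimethylsilyl group: `C[C:4](=[O:1])[C@@H:7](c1ccncc1)[SiH:9](C)C>>C/[C:4]([O:1][SiH:9](C)C)=[CH:7]\c1ccncc1`. The step drawn here, read from left to right, is a 1,3-shift of a silyl group from carbon to oxygen.

What is the starting molecule? It is a ketone, `C[C:4](=[O:1])[C@@H:7](c1ccncc1)[SiH:9](C)C`, with C4 as its carbonyl carbon, joined by a double bond to O1 and by single bonds to the methyl group and to C7. C7 is a stereocentre with four different substituents. The pyridine ring is six-membered and holds one nitrogen. It is attached to C7 through the ring carbon opposite that nitrogen. Si9 has four single bonds: to C7, to its own hydrogen and to two methyl groups. No atom carries a formal charge.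

How are the silicon and the oxygen placed in this molecule? They share no bond. A chain of Si9, C7, C4 and O1 links them, with Si9 and O1 at its two ends.

Which bonds change? Si9-C7 breaks and Si9-O1 forms. C4-O1 drops to a single bond, and C7-C4 rises to a double bond. The bonds to the methyl groups and to the two hydrogens stay as drawn, as do the bonds within the pyridine ring.

What is new in the product, `C/[C:4](=[CH:7]\c1ccncc1)[O:1][SiH:9](C)C`? The new double bond joins C4 and C7, and O1 now links C4 to Si9 through two single bonds. C4 bears the methyl group and O1, C7 bears its hydrogen and the pyridine ring, and the stereocentre at C7 is gone.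

Gas phase, electronic energies, barriers from the reactant at its lowest located minimum; the geometries come from B3LYP-D3(BJ)/def2-SVP. -0.5 kcal/mol: by so much this step's barrier moves from M06-2X/def2-TZVP, 27.6 kcal/mol, to ωB97M-V/def2-TZVP, 27.1 kcal/mol. Among the 118 steps of its class computed alike the median move is -0.6 kcal/mol; between -0.9 kcal/mol and -0.4 kcal/mol lie eight of ten: this step lies inside that span. A next step of this class computed alike: its barrier at M06-2X/def2-TZVP plus the class's median, give or take 0.3 kcal/mol, is what to expect at ωB97M-V/def2-TZVP: it held in eight of ten or more of these steps. This step's own sum, 27.0 kcal/mol, misses its barrier at ωB97M-V/def2-TZVP by 0.1 kcal/mol: within the allowance; without the median added the miss is 0.5 kcal/mol; this step is one of the 118 steps counted.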